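Follow the reaction `N#CC[N:6]=[N+:3]=[N-:4].Clc1ccc([C:5]#[CH:8])cc1>>N#CC[n:6]1[n:3][n:4][cH:8][c:5]1-c1ccc(Cl)cc1` along its path, and state where its transition state lies and how high it stands.

The answer starts from the drawing. In the azide the three nitrogens run N6, N3, N4; the end atom N6 carries a methylene group that bears the cyano group, whereas N4, the other end atom, carries no substituent. N3 holds the formal positive charge and N4 the formal negative charge. In the alkyne, C5 carries the chlorophenyl ring, with its chlorine para to the alkyne, and C8 is the terminal carbon with its hydrogen.

As drawn, from left to right, this step is a 1,3-dipolar cycloaddition of an azide to an alkyne.

Two new bonds must form, N6-C5 and N4-C8, so the drawn product holds a ring of N6, N3, N4, C8 and C5. That ring has five atoms. In it the methylene group on N6 and the chlorophenyl ring on C5 stand on neighbouring atoms, and C8 keeps its hydrogen. C5-C8 is drawn as a triple bond in the alkyne and as a ring bond in the product. N6-N3 and N3-N4 are drawn as double bonds in the azide and as ring bonds in the product. The drawn product carries no formal charge.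

Now the calculation. Unless the sentence names something else, read every energy as electronic energy at B3LYP-D3(BJ)/def2-SVP in the gas phase and every barrier as measured from the complex of the two partners. The bond orders are of Wiberg's kind, in the IAO basis and the charges are IAO charges.

The atoms to read along the path are N6 with C5 and N4 with C8, and in the calculation, at 24% of the stretch of the path in which the bonds change, the electronic energy at B3LYP-D3(BJ)/def2-SVP in the gas phase is 19.1 kcal/mol above the complex of the two partners, with N6-C5 at 2.30 Å (bond order 0.19), N4-C8 at 2.16 Å (0.29).

Where does the transition state lie? 28% of the stretch of the path in which the bonds change lies before the transition state.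

How high does it stand? The calculation places the saddle point at a 19.3 kcal/mol barrier above the complex of the two partners, in electronic energy at B3LYP-D3(BJ)/def2-SVP in the gas phase, beside a 23.6 kcal/mol barrier above the complex of the two partners, in electronic energy at ωB97M-V/def2-TZVP//B3LYP-D3(BJ)/def2-SVP in the gas phase.

How far have the two forming bonds come at the transition state? At the transition state the two forming bonds stand, on average, at 22% of their change in bond order; under 40% counts as early and over 60% as late, so it is early; the per cent of the stretch measures something else, the place on the way. The path has a single stage.

On the descent, N6-C5 and N4-C8 are again the bonds to read: at 48% of the stretch of the path in which the bonds change, the electronic energy at B3LYP-D3(BJ)/def2-SVP in the gas phase is 12.0 kcal/mol above the complex of the two partners, with N6-C5 at 2.07 Å (bond order 0.46), N4-C8 at 1.85 Å (0.67).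

The path goes on beyond the point at 48% of that stretch: the energy there is still 78.0 kcal/mol above the minimum at the product end of the path. The step has a reaction energy that comes to -66.0 kcal/mol between the minima at the two ends of the path, in electronic energy at B3LYP-D3(BJ)/def2-SVP in the gas phase.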